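`C[C@H:5](c1cccc(F)c1)/[CH:1]=[CH:6]\[CH:3]=[CH2:4]`

Student: When somebody quotes "the barrier" for this hydrogen shift, which number is meant?

Tutor: Begin with the bonds. H5-C5 breaks and H5-C4 forms, and these are the only bonds made or broken outright. The reactant `C[C@H:5](c1cccc(F)c1)/[CH:1]=[CH:6]\[CH:3]=[CH2:4]` carries H5 on C5, the carbon that also bears a methyl group and the fluorophenyl ring. From C5 the chain runs through C1, C6 and C3 to the terminal methylene carbon C4. In the product `C/[C:5](c1cccc(F)c1)=[CH:1]\[CH:6]=[CH:3]/[CH3:4]` the hydrogen sits on C4, which has become a methyl group. The chain between the two ends is redrawn in the same step. C5-C1 rises to a double bond and C6-C3 rises to a double bond. C1-C6 drops to a single bond and C3-C4 drops to a single bond. All of this passes through one saddle point.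

How high does that saddle point lie, and counted from where? A convention comes before any energy: unless something else is named, an energy here is an electronic energy at ωB97M-V/def2-TZVP on geometries from B3LYP-D3(BJ)/def2-SVP in the gas phase, and a barrier is counted from the reactant at its lowest located minimum. With that fixed, the calculation finds a barrier of 36.9 kcal/mol in electronic energy above the reactant at its lowest located minimum at ωB97M-V/def2-TZVP//B3LYP-D3(BJ)/def2-SVP in the gas phase.

Is the lowest minimum of the reactant the only place to start counting? Following the path back from the saddle point leads to a minimum of its own, and from there the climb comes out as a barrier of 34.5 kcal/mol in electronic energy above the minimum at the reactant end of the path at ωB97M-V/def2-TZVP//B3LYP-D3(BJ)/def2-SVP in the gas phase.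

What happens when the geometries are kept and the energy is evaluated with other methods? Side by side, the barrier in electronic energy above the reactant at its lowest located minimum in the gas phase, always with the saddle point and the minima on both sides as optimised at B3LYP-D3(BJ)/def2-SVP, comes to 32.5 kcal/mol at B3LYP-D3(BJ)/def2-SVP, 33.5 kcal/mol at B3LYP-D3(BJ)/6-31G(d), 30.4 kcal/mol at PBE0-D3(BJ)/def2-SVP, 34.9 kcal/mol at ωB97X-D/def2-SVP and 36.9 kcal/mol at ωB97M-V/def2-TZVP. Each of these can also be held against the method that produced the geometries. With a change of basis set alone, set against B3LYP-D3(BJ)/def2-SVP, B3LYP-D3(BJ)/6-31G(d)//B3LYP-D3(BJ)/def2-SVP moves the barrier, counted from the reactant at its lowest located minimum, by 1.0 kcal/mol, which counts as about the same, both in electronic energy in the gas phase. With another functional, set against B3LYP-D3(BJ)/def2-SVP, PBE0-D3(BJ)/def2-SVP//B3LYP-D3(BJ)/def2-SVP lowers the barrier, counted from the reactant at its lowest located minimum, by 2.1 kcal/mol, both in electronic energy in the gas phase. For the range-separated functional in the same basis, set against B3LYP-D3(BJ)/def2-SVP, ωB97X-D/def2-SVP//B3LYP-D3(BJ)/def2-SVP raises the barrier, counted from the reactant at its lowest located minimum, by 2.3 kcal/mol, both in electronic energy in the gas phase.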